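How much does the barrier of this ring closure change when the alkyne's side chain carries a single fluorine in place of a difluoromethyl group?

Start with the drawing, here for the difluoromethyl member: `CCC(=O)[N-:4][N+:7](C)=[CH2:3].FC(F)C[C:1]#[CH:5]>>CCC(=O)[N:4]1[N:7](C)[CH2:3][C:1](CC(F)F)=[CH:5]1`. In the first reactant, `CCC(=O)[N-:4][N+:7](C)=[CH2:3]`, the methylene end C3 is bonded to N7, which also carries a methyl group, and N7 is bonded to N4, which carries the propanoyl group. In the alkyne, `FC(F)C[C:1]#[CH:5]`, C5 bears a hydrogen and C1 bears the side chain, whose methylene holds the difluoromethyl group. The bonds that form are C3-C1 and N4-C5. The product `CCC(=O)[N:4]1[CH:5]=[C:1](CC(F)F)[CH2:3][N:7]1C` has a five-membered ring. In the fluoro member the alkyne is `[CH:5]#[C:1]CF`, and that same methylene holds a fluorine. So the change stands on no atom that gains a bond, but on a neighbour of one: the methylene lies between it and C1.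

From the structures alone, the forecaster judged that either group would act through the saturated methylene, and that this inductive pull would be weak. It mistakenly took the difluoromethyl group to pull slightly harder on the alkyne, when a fluorine directly on the methylene has the stronger inductive pull, and so expected the difluoromethyl group to ease the forming C3-C1 bond a little. The forecaster concluded that the two barriers should be about the same, with the difluoromethyl member marginally lower and the gap too small to count as a preference.

Energies are given in electronic energy at ωB97M-V/def2-TZVP//B3LYP-D3(BJ)/def2-SVP in the gas phase and a barrier is counted from the separated molecules, unless something else is named. The blind forecast that the two barriers would come out about the same does not hold: the barrier in electronic energy above the separated molecules at ωB97M-V/def2-TZVP//B3LYP-D3(BJ)/def2-SVP in the gas phase for the fluoro member, 9.6 kcal/mol, is lower than that for the difluoromethyl member, 12.7 kcal/mol. As to the size of the gap, the blind forecast of 0.5 kcal/mol for the gap between the two barriers in electronic energy above the separated molecules at ωB97M-V/def2-TZVP//B3LYP-D3(BJ)/def2-SVP in the gas phase came out 2.6 kcal/mol too small. In the calculation, the barrier in electronic energy above the separated molecules at ωB97M-V/def2-TZVP//B3LYP-D3(BJ)/def2-SVP in the gas phase of the difluoromethyl member lies 3.1 kcal/mol above that of the fluoro member.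

Now open up the two transition states. The charges are IAO charges and the bond orders are of Wiberg's kind, in the IAO basis, at B3LYP-D3(BJ)/def2-SVP. The atom to ask about next is C1, which carries the side chain. The calculation sets C1 with a charge of -0.12 e at the transition state of the fluoro member beside C1 with a charge of -0.10 e at the transition state of the difluoromethyl member.

Then come the two forming bonds. At the transition state of the fluoro member, N4-C5 and C3-C1 are about equally far along. On how evenly the pair of bonds forms, the synchronicity at the transition state of the fluoro member, 0.99, is larger than that at the transition state of the difluoromethyl member, 0.90. For the remaining measures, the two members are about the same in the mean share of their change in bond order that the two forming bonds have made, the charge on C3, the charge on N4 and the charge on C5, all at the transition state. As for the position along the path, the transition state is early in both members.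

Now go to the end of the step, where the ring stands complete. There, the reaction energy in electronic energy between the separate, relaxed molecules of the two sides at ωB97M-V/def2-TZVP//B3LYP-D3(BJ)/def2-SVP in the gas phase for the difluoromethyl member, -64.5 kcal/mol, is higher than that for the fluoro member, -66.7 kcal/mol.

Finally, the barrier in electronic energy above the separated molecules at B3LYP-D3(BJ)/def2-SVP in the gas phase for the difluoromethyl member, 6.9 kcal/mol, is higher than that for the fluoro member, 4.6 kcal/mol.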